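`Fc1ccccc1[C:5]#[N+:3][S-:8].COC[C:2]#[CH:4]>>COC[c:2]1[s:8][n:3][c:5](-c2ccccc2F)[cH:4]1`

`Fc1ccccc1[C:5]#[N+:3][S-:8].c1cc([C:2]#[CH:4])co1>>Fc1ccccc1-[c:5]1[n:3][s:8][c:2](-c2ccoc2)[cH:4]1`

The two reactions drawn here belong to one class: read from left to right, each is a 1,3-dipolar cycloaddition of a nitrile sulfide to an alkyne.

One group separates the two structures: the substituent on C2 of the alkyne, methoxymethyl in the methoxymethyl member and 3-furyl in the 3-furyl member. The nitrile sulfide is identical in both. Its chain runs C5, N3, S8, with a triple bond C5-N3, a formal plus charge on N3 and a formal minus charge on S8. C5 carries an ortho-fluorophenyl group, a benzene ring with fluorine on the carbon next to the point of attachment. The alkyne is terminal: C4 bears hydrogen, C2 bears the varied group, and C4-C2 is the triple bond. In the methoxymethyl member, a methylene joins C2 to an ether oxygen that carries a methyl group. In the 3-furyl member, C2 is bonded directly to a carbon of a furan ring, a five-membered ring with one oxygen, and that carbon is not adjacent to the oxygen. Both reactions make two new bonds: C5-C4 forms and S8-C2 forms. No bond breaks as drawn: the atoms of C5-N3 and of C4-C2 stay joined, now as ring bonds. The varied group sits directly on C2, an atom that gains a bond. Each product has a five-membered isothiazole ring running S8, N3, C5, C4, C2, with the ortho-fluorophenyl group on C5 and hydrogen on C4. C2 carries methoxymethyl in `COCc1cc(-c2ccccc2F)ns1` and the furan ring in `Fc1ccccc1-c1cc(-c2ccoc2)sn1`.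

No structure is optimised anew for the other kind of energy: geometries and harmonic frequencies are those of B3LYP-D3(BJ)/def2-SVP; either member's barrier starts from the separated molecules; all barriers here come from one level, B3LYP-D3(BJ)/def2-SVP, in the gas phase; at 1.0 kcal/mol or less a gap counts as too close to call; the free energies are for 298.15 K, each molecule taken as an ideal gas at 1 atm; at the saddle point the two molecules move as one: of two molecules' translation and rotation only one molecule's is left, and the free energy counts that loss where the electronic energy does not.

In electronic energy, the methoxymethyl member has a barrier of 5.5 kcal/mol and the 3-furyl member one of 7.7 kcal/mol: the methoxymethyl member has the lower barrier, by 2.2 kcal/mol.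

In free energy the barrier is 18.0 kcal/mol for the methoxymethyl member and 19.8 kcal/mol for the 3-furyl member, a gap of 1.8 kcal/mol with the methoxymethyl member as the lower.

Going from electronic energy to free energy, the barrier of the methoxymethyl member moves by +12.5 kcal/mol, that of the 3-furyl member by +12.1 kcal/mol; with its sign, as the 3-furyl member's barrier less the methoxymethyl member's, the gap reads +2.2 kcal/mol and then +1.8 kcal/mol: a move of 0.4 kcal/mol.

Taking the counted pairs of the class together, 343 pairs of 273 reactions, a single barrier moves by a median of 11.8 kcal/mol, the gap of a pair by a median of 0.4 kcal/mol, signs left aside; eight of ten gaps stay within 1.0 kcal/mol; among the 116 pairs with a called gap in electronic energy the order is the same in free energy for 84, the other way round for none and too close to call for 32; the count takes in this pair too.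

Should a further pair of this class come up, the gap in electronic energy stands for the gap in free energy, give or take 1.0 kcal/mol in eight cases of ten; the barriers themselves move at least twice as far: 11.8 kcal/mol in the median against 0.4 kcal/mol; these numbers are on the change of the kind of energy alone, not on how true the harmonic treatment is.

Worked on this pair: a move of 0.4 kcal/mol, within the allowance of 1.0 kcal/mol; the methoxymethyl member has the lower barrier in electronic energy and in free energy alike: the order holds.

How often such an estimate holds was counted on some computed cases of the class; for further cases it may hold less often.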